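Which number do I quote when someone asks for the barrier of this rearrangement?

Let us begin with the drawing, with no energies yet, and look at what sits around the reacting atoms: `C[C:8]([O:4][CH2:1][C:3](Cl)=[CH2:6])=[S:9]>>C[C:8](=[O:4])[S:9][CH2:6][C:3](Cl)=[CH2:1]`. On the left side, C8 carries a methyl group, a single bond to O4 and a double bond to S9. O4 is bonded to the methylene carbon C1, and C1 is bonded to C3, which bears the chlorine and a double bond to the methylene carbon C6.

Now compare the two sides atom by atom. S9-C6 forms and O4-C1 breaks. C8-O4 rises to a double bond and S9-C8 drops to a single bond. C1-C3 rises to a double bond and C3-C6 drops to a single bond. The chlorine stays on C3 and the methyl group stays on C8.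

As drawn, from left to right, this step is a concerted [3,3] rearrangement of an O-allylic thiono compound to the S-allylic thiolo compound.

At the saddle point the reacting atoms form a ring of six atoms, in a chair shape. That one saddle point can carry several numbers, all of them correct, depending on how the energy is counted. Your question therefore splits into smaller ones. How high does the saddle point stand above the reactant? How does that height move when the same structures are handed to other levels of theory? And where does the step end?

The first of these needs a convention: the level is ωB97M-V/def2-TZVP//B3LYP-D3(BJ)/def2-SVP in the gas phase and the energies are given in electronic energy, unless something else is named; a barrier is counted from the reactant at its lowest located minimum. With that in place, the calculation finds a barrier in electronic energy above the reactant at its lowest located minimum at ωB97M-V/def2-TZVP//B3LYP-D3(BJ)/def2-SVP in the gas phase that comes to 36.4 kcal/mol.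

For the second question, we hold the structures and change the energy method alone. Keeping the structures of the saddle point and of the minima on both sides as B3LYP-D3(BJ)/def2-SVP gave them, the barrier in electronic energy above the reactant at its lowest located minimum in the gas phase is 32.1 kcal/mol at B3LYP-D3(BJ)/def2-SVP, 37.8 kcal/mol at M06-2X/6-31G(d), 33.0 kcal/mol at PBE0-D3(BJ)/def2-TZVP, 35.5 kcal/mol at ωB97X-D/6-311+G(d,p) and 36.4 kcal/mol at ωB97M-V/def2-TZVP.

Each of these can also be read as a shift against the level that produced the geometries. Take the first such pair: with B3LYP-D3(BJ)/def2-SVP as the reference, M06-2X/6-31G(d)//B3LYP-D3(BJ)/def2-SVP gives a barrier, counted from the reactant at its lowest located minimum, that is 5.7 kcal/mol higher, in electronic energy in the gas phase. Then comes the next pair: with B3LYP-D3(BJ)/def2-SVP as the reference, PBE0-D3(BJ)/def2-TZVP//B3LYP-D3(BJ)/def2-SVP moves the barrier, counted from the reactant at its lowest located minimum, by no more than 0.9 kcal/mol, which counts as about the same, in electronic energy in the gas phase. One further pair belongs beside them: with B3LYP-D3(BJ)/def2-SVP as the reference, ωB97X-D/6-311+G(d,p)//B3LYP-D3(BJ)/def2-SVP gives a barrier, counted from the reactant at its lowest located minimum, that is 3.4 kcal/mol higher, in electronic energy in the gas phase.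

That leaves the end of the path, the minimum on the right side of the drawing.

The step has a reaction energy of -12.9 kcal/mol in electronic energy between the minima at the two ends of the path at B3LYP-D3(BJ)/def2-SVP in the gas phase.

It shows a reaction energy of -14.1 kcal/mol in electronic energy between the minima at the two ends of the path at ωB97M-V/def2-TZVP//B3LYP-D3(BJ)/def2-SVP in the gas phase.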